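I start at the reactant end, with every bond still as drawn. The molecule is `CO[C@@H:9]([CH2:5][CH:7]=[CH2:3])[CH:2]=[CH2:8]`. C9 is the carbon that carries the methoxy group. From C9 two arms leave. One arm is a vinyl group, C2 and then C8. The other arm is an allyl group, C5, then C7, then C3. I count the chain from one free end to the other: C8, C2, C9, C5, C7, C3. Six carbons, with a double bond at each end and C5-C9 as the single bond in the middle.

Now the product, `CO/[CH:9]=[CH:2]\[CH2:8][CH2:3][CH:7]=[CH2:5]`. I compare bond by bond. C3-C8 forms, and it joins the two free ends. C5-C9 breaks. C2-C8 drops to a single bond. C3-C7 drops to a single bond. C9-C2 rises to a double bond, and this is the double bond that now carries the methoxy group. C7-C5 rises to a double bond. That makes six bonds that change, around six atoms. The whole reaction is `CO[C@@H:9]([CH2:5][CH:7]=[CH2:3])[CH:2]=[CH2:8]>>CO/[CH:9]=[CH:2]\[CH2:8][CH2:3][CH:7]=[CH2:5]`. The reacting atoms form a ring of six atoms at the transition state, and its shape is a chair.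

What do I still have to find out? How many stages does the path have? Where on it does the transition state lie? How do the two sigma bonds stand at each point I visit? How high is the top?

I fix my conventions and then move. For the bonds, bond orders are Wiberg bond orders in the IAO basis. For the energies, unless something else is named, an energy here is an electronic energy at B3LYP-D3(BJ)/def2-SVP in the gas phase, and a barrier is counted from the minimum at the reactant end of the path.

I take the number of stages as my opening question, and the calculation gives a plain reply: the path has a single stage.

Now I walk. My first stop is on the reactant side. I look at the gap between the two free ends and at the bond next to the methoxy carbon. The calculation gives that at 25% of the stretch of the path in which the bonds change the electronic energy at B3LYP-D3(BJ)/def2-SVP in the gas phase is 21.8 kcal/mol above the minimum at the reactant end of the path, with C3-C8 at 2.41 Å (bond order 0.14), C5-C9 at 1.83 Å (0.76).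

Next I want the top itself. Where is it? According to the calculation, the transition state lies at 51% of the stretch of the path in which the bonds change. I also ask how the bond changes place it, and judged by how far the bond changes have come, the transition state is central.

Then the halfway marks of the two sigma bonds. For the bond that opens, the calculation gives that C5-C9 is half changed at 47% of the stretch of the path in which the bonds change. For the bond that closes, C3-C8 is half changed at 56% of that stretch.

I go on to the product side and look at the same two distances again. There the calculation gives that at 76% of the stretch of the path in which the bonds change the electronic energy at B3LYP-D3(BJ)/def2-SVP in the gas phase is 21.5 kcal/mol above the minimum at the reactant end of the path, with C3-C8 at 1.88 Å (bond order 0.76), C5-C9 at 2.37 Å (0.15).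

One question is left, the height of the top. The calculation gives a barrier of 30.5 kcal/mol in electronic energy above the minimum at the reactant end of the path at B3LYP-D3(BJ)/def2-SVP in the gas phase. On the same geometries it also gives a barrier of 36.8 kcal/mol in electronic energy above the minimum at the reactant end of the path at ωB97M-V/def2-TZVP//B3LYP-D3(BJ)/def2-SVP in the gas phase.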